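`COC(=O)O[C:5]1=[CH:7][C@H:1](C)[N:8]=[N:4][CH2:6]1`

Bonds to keep track of, all in one list: C1-N8, C6-N4, C1-C7, C5-C6, N4-N8 and C7-C5, in `COC(=O)O[C:5]1=[CH:7][C@H:1](C)[N:8]=[N:4][CH2:6]1>>COC(=O)O[C:5](/[CH:7]=[CH:1]/C)=[CH2:6].[N:8]#[N:4]`. The reactant `COC(=O)OC1=C[C@H](C)N=NC1` is a six-membered ring with two adjacent nitrogen atoms joined by a double bond. On the product side stand two molecules: the diene `C=C(/C=C/C)OC(=O)OC` and dinitrogen `N#N`. The step drawn here, read from left to right, is a retro-Diels-Alder loss of dinitrogen from a 3,6-dihydropyridazine to a diene.

Walking round the ring as drawn: C5 is double-bonded to C7, C7 is joined to C1, C1 to N8, N8 is double-bonded to N4, N4 to C6, and C6 is joined back to C5. Two bonds break: C1-N8 and C6-N4. The other four bonds on my list join atoms that stay joined, and only their orders change. C1-C7 rises to a double bond. C5-C6 rises to a double bond. C7-C5 drops to a single bond. N4-N8 rises to a triple bond. Note for myself: six bonds on the list, two cut, four reordered, no pair of atoms newly linked. The four carbons C6, C5, C7 and C1 stay in one chain and become the diene.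

Now what sits on the reacting atoms. C1 carries a methyl group and one hydrogen, and it is the one stereocentre drawn in the reactant. In the diene it is a plain alkene carbon with the methyl group still on it, and the C1-C7 double bond is drawn trans. C6 is a ring methylene, with two hydrogens and nothing else, and it ends as the methylene end of the diene. C7 has one hydrogen. C5 has no hydrogen; it holds an oxygen that belongs to a carbonate group, bonded to a carbonyl carbon that bears a methoxy group. None of the bonds of that group are on my list, and it stays on C5 in the diene. C5 is a direct neighbour of C6, while C7 lies between C5 and C1. So the two carbons that part from nitrogen differ as drawn: C1 has the methyl group, C6 has only hydrogens. N4 and N8 carry no substituents at all.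

Energies are electronic, at B3LYP-D3(BJ)/def2-SVP in the gas phase, counted from the minimum at the reactant end of the path; how far a bond has come means the share made of its change in Wiberg bond order between the path's two ends. 9.1 kcal/mol is the barrier, -32.1 kcal/mol the reaction energy. The saddle point in numbers: C1-N8 1.85 Å (bond order 0.56) and C6-N4 1.81 Å (bond order 0.61). The 274 steps of its class, computed alike, have a median of 38% for how far the two breaking bonds have come at the saddle point, and eight of ten lie between 35% and 41%; here it is 38% on the mean: this step lies inside that span. Cut in two at their median reaction energy, -31.5 kcal/mol, these steps stand so: the more downhill half has its saddle points at a median of 38%, the other half at 39%: within a point of each other: in this class the two halves do not part; this step is of the more downhill half. Three classes, computed alike and ordered by their median reaction energies, each with that median and, behind it, the median of how far the bonds have come at its saddle points: this step's own class, 274 steps: -31.5 kcal/mol, 38%; 97 steps of the kind a transfer of two hydrogens from an amine borane to a carbonyl group: -15.3 kcal/mol, 38%; 409 steps of the kind a retro-hetero-Diels-Alder loss of carbon dioxide from a 3,6-dihydro-2-pyranone to a diene: -0.4 kcal/mol, 53%. Within 3 points of the median of this step's class: there lie eight of ten or more of its steps, and so much a next step of the class has to allow for.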